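Notes to self: the drawing is `C[C:4](=[S:9])[O:3][c:7]1ccccc1-c1cccc(F)c1>>C[C:4]([S:9][c:7]1ccccc1-c1cccc(F)c1)=[O:3]`, and the groups at its reacting atoms are the place to start. The step drawn here, read from left to right, is a 1,3 shift of an aryl group from oxygen to sulfur in O-aryl thiono compounds. The reactant is built round C4, a carbon with three neighbours: a methyl group, S9 through a double bond and O3 through a single bond. S9 is bonded to C4 and nothing else. O3 bridges C4 and C7, and C7 is a carbon of a benzene ring. One ring carbon next to C7 carries a second benzene ring, joined through a single bond between the two rings; the other ring carbon next to C7 bears a hydrogen, as do the remaining three carbons of that ring. The second ring has one fluorine, meta to the link between the rings, and four hydrogens. Between the two ends of the step, C7-O3 breaks and C7-S9 forms, the new bond to the ring. C4-S9 drops to a single bond and O3-C4 rises to a double bond. In the product S9 bears C4 and C7, and C4 bears the methyl group and a carbonyl oxygen, O3. On geometries from B3LYP-D3(BJ)/def2-SVP throughout: electronic energies in the gas phase, with barriers from the reactant at its lowest located minimum. -2.8 kcal/mol: by so much this step's barrier moves from M06-2X/def2-TZVP, 47.0 kcal/mol, to ωB97M-V/def2-TZVP, 44.2 kcal/mol. The median move among 253 steps of its class computed alike is -2.6 kcal/mol; eight of ten of those steps lie between -2.8 kcal/mol and -2.4 kcal/mol: this step lies at the lower edge of that span. For a next step computed alike expect the barrier at ωB97M-V/def2-TZVP within 0.2 kcal/mol of its barrier at M06-2X/def2-TZVP plus the class's median: among the steps counted the allowance covered eight of ten or more. With no median added, this step's two barriers, 47.0 kcal/mol and 44.2 kcal/mol, are 2.8 kcal/mol apart; with the median added the sum reads 44.4 kcal/mol and misses by 0.2 kcal/mol: within the allowance. This step is one of the 253 steps counted.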